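What does the step `C[C:6]([CH3:9])=[C:3](C)[C:8](c1c(F)c(F)c(F)c(F)c1F)=[O:2]>>C[C:6](=[CH2:9])/[C:3](C)=[C:8](/c1c(F)c(F)c(F)c(F)c1F)[OH:2]` do at its named atoms, and where does its barrier stand between two kinds of calculation and among the steps of its class?

H9-O2 has to be made and H9-C9 has to be broken. As drawn, from left to right, this step is a [1,5] sigmatropic shift of hydrogen from a methyl group, cis to the carbonyl group, to the oxygen of an enone or enal, giving a dienol.

In the reactant, C8 is the carbonyl carbon: it is double-bonded to O2 and also carries a pentafluorophenyl group, whose ring bears five fluorines, and C3. C3 bears a methyl group and is joined to C6 by the double bond of the enone. C6 carries two methyl groups, and the one built on C9, which holds H9 among its three hydrogens, is the one cis to the carbonyl group. Neither C6 nor C3 carries a hydrogen. The chain from C9 to O2 runs through C6, C3 and C8, five atoms counted with both ends, and H9 passes directly from the first of these atoms to the last. The dienol has a hydroxyl group, O2-H9, on C8 and a methylene end at C9. Its new double bonds are C9-C6 and C3-C8, with O2 drawn on the same side of C3-C8 as C6, while C6-C3 and C8-O2 are now single bonds.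

Counted from the reactant at its lowest located minimum: electronic energies, gas phase, geometries from B3LYP-D3(BJ)/def2-SVP throughout. This step's barrier is 26.0 kcal/mol at B3LYP-D3(BJ)/def2-SVP and 27.3 kcal/mol at B3LYP-D3(BJ)/def2-TZVP: it moves by +1.3 kcal/mol. In its class 225 steps are computed alike, median move +1.1 kcal/mol; eight of ten are found in the span from +0.7 kcal/mol to +1.7 kcal/mol: this step lies inside that span. Take the barrier at B3LYP-D3(BJ)/def2-SVP of a next step computed alike and add the median of its class; the barrier at B3LYP-D3(BJ)/def2-TZVP should lie within 0.6 kcal/mol of that: among the steps counted the allowance covered eight of ten or more. Before anything is added, this step's two barriers stand 1.3 kcal/mol apart; after the median is added the sum, 27.1 kcal/mol, stands 0.2 kcal/mol away, within the allowance. This step is one of the 225 steps counted.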